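`COC(=O)O[C:9]1=[CH:5][C@H:8](C)[O:1][C:7](=O)[CH2:3]1`

C8 carries a methyl group and a hydrogen, and it is the one stereocentre in the molecule as drawn. It is bonded to the ring oxygen O1 on one side and to the alkene carbon C5 on the other. C5 carries a hydrogen and no other group. C9, the second alkene carbon, carries the methyl carbonate group through an oxygen. C3 is a methylene that links C9 to the carbonyl carbon C7, and C7 is also bonded to O1. The reactant is `COC(=O)OC1=C[C@H](C)OC(=O)C1`, a six-membered ring with one oxygen in it, one carbon-carbon double bond and one ring ester carbonyl. With labels on the reacting atoms, the reaction is `COC(=O)O[C:9]1=[CH:5][C@H:8](C)[O:1][C:7](=O)[CH2:3]1>>COC(=O)O[C:9](/[CH:5]=[CH:8]\C)=[CH2:3].O=[C:7]=[O:1]`.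

The ring opens at two places: C3-C7 breaks, and C8-O1 breaks. C7 leaves with O1 and its carbonyl oxygen, and O1-C7 rises to a double bond, so this fragment is carbon dioxide, `O=C=O`. In the remaining carbon chain, C3-C9 rises to a double bond, C5-C8 rises to a double bond, and C9-C5 drops to a single bond. What remains is the open-chain diene `[CH2:3]=[C:9](/[CH:5]=[CH:8]\C)OC(=O)OC`. Its four-carbon backbone runs C3, C9, C5, C8, and the methyl group on C8 extends it by one carbon. C3 is now the terminal methylene of the diene. The methyl carbonate group stays on C9, an inner carbon of the diene, and C5 keeps its hydrogen. C8 keeps its methyl group and its hydrogen and is now an alkene carbon. As drawn, C9 and the methyl group lie on the same side of the C5-C8 double bond.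

A card of this reaction's class is counted over 55 reactions that we have computed ourselves, each with a path that joins its two ends; each is, as drawn, a retro-hetero-Diels-Alder loss of carbon dioxide from a 3,6-dihydro-2-pyranone to a diene; all of them are computed here along the path that forms the new stereogenic double bond in the (Z) form, and start from a 3,6-dihydro-2-pyranone with groups at position 6 and on the double bond. The level is ωB97M-V/def2-TZVP//B3LYP-D3(BJ)/def2-SVP in the gas phase, the energies are electronic, and a barrier counts from the minimum at the reactant end of the path. The card's barriers have a median of 46.4 kcal/mol; eight of ten lie between 42.1 kcal/mol and 50.2 kcal/mol. As an estimate for a member left out, the median of the others has a mean absolute error of 2.9 kcal/mol; for 31% of the members it lies within two kcal/mol. Made without this reaction, the estimate is 46.4 kcal/mol. Calculated, the barrier is 47.3 kcal/mol. That lies inside the span of the card's middle eight tenths. The estimate is 0.9 kcal/mol too low; this miss is smaller than the card's mean error, 2.9 kcal/mol. At the saddle point, for C3-C7 the card's middle eight tenths run from 1.72 Å to 1.79 Å, the card's estimate is 1.76 Å, the calculated length 1.75 Å; for C8-O1 the card's middle eight tenths run from 2.19 Å to 2.29 Å, the card's estimate is 2.25 Å, the calculated length 2.26 Å. By how far its bonds have changed, this is a central transition state.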